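The question: for the step `CO[C:9]1=[CH:3][C@H:7](N(C)C(C)=O)[C:1]1=O>>CO[C:9](/[CH:3]=[CH:7]/N(C)C(C)=O)=[C:1]=O`, how high is the barrier, how long is the breaking bond at the transition state, and what does that transition state look like?

The forecaster thought at once of the amide nitrogen on C7 as a lone-pair donor placed on the carbon whose bond breaks. The drawing itself shows a four-membered ring made of C1, C9, C3 and C7. C1 carries the ring carbonyl oxygen, C9 carries the methoxy group, C3 carries one hydrogen, and C7 carries one hydrogen and the amide nitrogen, which bears a methyl group and an acetyl group. Read from left to right, C1-C7 breaks, C1-C9 rises to a double bond, C3-C7 rises to a double bond and C9-C3 drops to a single bond. In the product the amide group stands trans across C3-C7.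

The step drawn here, read from left to right, is an electrocyclic ring opening of a cyclobutenone to a vinylketene.

The forecaster reasoned that the barrier would depend on how well the breaking bond could be supported as the ring flattened (a mistaken picture, since a cyclobutenone ring is already essentially flat) and the substituent on C7 swung outward. A donor at that position should rotate outward and should feed electron density into the developing pi bond to C3. The forecaster inferred that outward rotation from the trans amide in the product. That help was expected to bring the barrier below that of a parent cyclobutenone. The forecaster argued that the methoxy group on C9 would stabilise both the ring alkene of the reactant and the cumulated system of the product, so it would shift the barrier only modestly, but the premise about the product is mistaken, as an alkoxy group destabilises a ketene. The forecaster expected the breaking bond at the transition state to be stretched yet short of severed. The supposed ring flattening and the outward swing of the C7 substituent should both be partway complete at that point. The forecaster concluded that the transition state would be central.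

Now to the calculation, and to the geometry before anything else. The transition state of this step carries a single imaginary frequency of 463i cm-1. How long is the breaking bond? It enters the path as a C1-C7 distance of 1.57 Å at the reactant end of the path and reaches a C1-C7 distance of 2.18 Å at the transition state. For this distance, the forecast of 2.10 Å for C1-C7 is 0.08 Å shorter than the calculated value and counts as a hit.

The electronic side of the change comes next. Charges are IAO charges and bond orders are Wiberg bond orders in the IAO basis, at B3LYP-D3(BJ)/def2-SVP. What happens at the two ends of the breaking bond? The calculation has C1 with a charge of 0.33 e at the reactant end of the path and then C1 with a charge of 0.27 e at the transition state. The carbon bearing the amide appears as C7 with a charge of -0.05 e at the reactant end of the path and then as C7 with a charge of -0.09 e at the transition state.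

How far have the four changing bonds come at the saddle point? The breaking bond and the new ketene bond show a bond order of 0.37 for C1-C7 and a bond order of 1.26 for C1-C9. The other pair of bonds, along the old ring alkene, shows a bond order of 1.29 for C3-C7 and a bond order of 1.38 for C9-C3. C1-C7 stands at 62% of its change in bond order. As for the overall look of this saddle point, the blind forecast that the transition state would be central does not hold: this is a late transition state. Along the path the bonds change in one stage.

Now to the energies. Energies are given in enthalpy at M06-2X/def2-TZVP//B3LYP-D3(BJ)/def2-SVP in the gas phase, unless something else is named, and a barrier is counted from the minimum at the reactant end of the path. What separates the two ends of the path? The calculation places between them a reaction energy of 5.7 kcal/mol in enthalpy between the minima at the two ends of the path at M06-2X/def2-TZVP//B3LYP-D3(BJ)/def2-SVP in the gas phase.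

What does a continuum medium do to the climb? Here going from the gas phase to the SMD (solvation model based on density) continuum model of acetonitrile at B3LYP-D3(BJ)/def2-SVP, in electronic energy, raises the barrier, counted from the reactant at its lowest located minimum, by 1.4 kcal/mol. Likewise, going from the gas phase to the SMD (solvation model based on density) continuum model of toluene at B3LYP-D3(BJ)/def2-SVP, in electronic energy, moves the barrier, counted from the reactant at its lowest located minimum, by 1.0 kcal/mol, which counts as about the same.

That leaves the height of the barrier itself, taken across several functionals on the same structures. With the saddle point and the minima on both sides kept as optimised at B3LYP-D3(BJ)/def2-SVP, the barrier in enthalpy above the minimum at the reactant end of the path in the gas phase comes to 21.0 kcal/mol at B3LYP-D3(BJ)/def2-SVP, 20.7 kcal/mol at B3LYP-D3(BJ)/6-31G(d), 22.2 kcal/mol at PBE0-D3(BJ)/def2-TZVP, 27.6 kcal/mol at ωB97X-D/def2-SVP and 24.3 kcal/mol at M06-2X/def2-TZVP. The blind forecast of 24.0 kcal/mol for the barrier in enthalpy above the minimum at the reactant end of the path at M06-2X/def2-TZVP//B3LYP-D3(BJ)/def2-SVP in the gas phase lies 0.3 kcal/mol under the calculated value and counts as a hit.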